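At the reactant end of the path stand two partners, and the step drawn for them is `COC(=O)[C:1]#[N+:7][N-:8]C.C[C@@H](C(F)(F)F)[CH:2]=[O:5]>>COC(=O)[C:1]1=[N:7][N:8](C)[C@@H:2]([C@@H](C)C(F)(F)F)[O:5]1`. One partner is `COC(=O)[C:1]#[N+:7][N-:8]C`. Its chain runs from the ester group through C1 to N7 and on to N8, which carries a methyl group. C1 is triply bonded to N7 as drawn, N7 bears a formal positive charge and N8 a formal negative one. The other partner is `C[C@@H](C(F)(F)F)[CH:2]=[O:5]`. Its carbonyl group is C2 double-bonded to O5, and the carbon next to C2 holds a methyl group, a trifluoromethyl group and a hydrogen. Neither partner has a ring.

The step drawn here, read from left to right, is a 1,3-dipolar cycloaddition of a nitrile imine to a carbonyl group.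

Now read the drawing from the left side to the right. Two bonds form, C1-O5 and N8-C2, and each joins an end of the chain to an atom of the carbonyl group. The drawn product has one ring of five atoms, running C1, N7, N8, C2, O5. In it C1-N7 is a double bond, O5-C2 has dropped to a single bond, and the formal charges on N7 and N8 are gone. C1 keeps the ester group, and C2 keeps its side chain and now has N8 as a neighbour. The drawing leaves open how high the barrier is, where the transition state lies and how far the forming bonds have come there.

The path comes next, told in energies and bond orders. Unless something else is named, an energy here is an electronic energy at B3LYP-D3(BJ)/def2-SVP in the gas phase and a barrier is counted from the complex of the two partners. The charges are IAO charges and the bond orders are of Wiberg's kind, in the IAO basis. The path runs in one stage.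

The atom pairs to look at are C1 with O5 and N8 with C2. At 2% of the stretch of the path in which the bonds change, the electronic energy at B3LYP-D3(BJ)/def2-SVP in the gas phase is 4.8 kcal/mol above the complex of the two partners, with C1-O5 at 2.60 Å (bond order 0.04), N8-C2 at 2.50 Å (0.09).

Where does the transition state lie? 45% of the stretch of the path in which the bonds change lies before the transition state.

How high is the barrier? The calculation gives a barrier of 9.7 kcal/mol above the complex of the two partners, in electronic energy at B3LYP-D3(BJ)/def2-SVP in the gas phase. Beside it stands a barrier of 11.5 kcal/mol above the complex of the two partners, in electronic energy at ωB97M-V/def2-TZVP//B3LYP-D3(BJ)/def2-SVP in the gas phase.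

How far have the two forming bonds come at the transition state? Early or late is judged here by the bond orders: on average the two forming bonds have come 26% of their way at the transition state (early under 40%, late over 60%), which makes it early; the place on the way, in per cent of the stretch, is a second measure.

The same two pairs, C1 with O5 and N8 with C2, are the ones to read again. At 45% of the stretch of the path in which the bonds change, the electronic energy at B3LYP-D3(BJ)/def2-SVP in the gas phase is 9.7 kcal/mol above the complex of the two partners, with C1-O5 at 2.11 Å (bond order 0.24), N8-C2 at 2.16 Å (0.30). At 45% of that stretch the path is not yet at its end: the energy there lies 53.2 kcal/mol above the minimum at the product end of the path. For the whole step there is a reaction energy of -43.5 kcal/mol between the minima at the two ends of the path, in electronic energy at B3LYP-D3(BJ)/def2-SVP in the gas phase.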